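Look at what sits on the reacting atoms in this case: `FC(F)(F)/[CH:2]=[CH:1]/[CH:5]=[CH2:6].C[C:9](C=O)=[CH2:4]>>C[C@@:9]1(C=O)[C@@H:2](C(F)(F)F)[CH:1]=[CH:5][CH2:6][CH2:4]1`. The dienophile is `[CH2:4]=[C:9](C)C=O`. Its C9 carries a methyl group and a formyl group, and its C4 is a bare methylene group. The diene `[CH2:6]=[CH:5]/[CH:1]=[CH:2]/C(F)(F)F` has a trifluoromethyl group on C2, and its C6 is a bare methylene group as well.

What has to happen to these two molecules? C6-C4 forms and C2-C9 forms, so a six-membered ring closes. C5-C1 rises to a double bond. C6-C5 drops to a single bond, C1-C2 drops to a single bond and C4-C9 drops to a single bond. The same changes run through all four members.

So what differs from member to member? The group on C2, and nothing else. Beside the diene you have already seen, take `[CH2:6]=[CH:5]/[CH:1]=[CH:2]/OC`, `[CH2:6]=[CH:5]/[CH:1]=[CH:2]/SC` and `[CH2:6]=[CH:5]/[CH:1]=[CH:2]/C`. You can sort the four by the atom that joins the group to C2. The trifluoromethyl and methyl groups join it through carbon. The methoxy and methylthio groups join it through oxygen and sulfur, each of which carries a methyl group. In every member the group stands directly on a reacting atom, the one that bonds to C9. Keep your eye on C2 from here on.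

What would you expect from the structures alone? The forecaster reasoned that the aldehyde would make the dienophile the electron-poor partner. It reasoned that the barrier would fall as the diene grew richer in electrons at C2. The forecaster expected that the methoxy group would give the lowest barrier, since its oxygen lone pair should be a strong donor. The forecaster judged that the methylthio group would come second, since its donation into the carbon framework should be weaker than oxygen's. The methyl group was thought to be only a weak donor, so it would sit third. The forecaster expected that the trifluoromethyl group would give the highest barrier, since it should pull electron density out of the diene.

Now to the calculation, with one convention to fix: unless something else is named, an energy here is an electronic energy at ωB97M-V/def2-TZVP on geometries from B3LYP-D3(BJ)/def2-SVP in the gas phase and a barrier is counted from the separated molecules. Each member's transition state is the exo one; the endo paths are not compared here. And the barriers themselves? The blind forecast that the barriers would rise in the order the methoxy member, the methylthio member, the methyl member and the trifluoromethyl member does not hold: in rising order of the barrier in electronic energy above the separated molecules at ωB97M-V/def2-TZVP//B3LYP-D3(BJ)/def2-SVP in the gas phase: the methylthio member, 16.7 kcal/mol; the methoxy member, 18.6 kcal/mol; the methyl member, 19.9 kcal/mol, and the trifluoromethyl member, 20.3 kcal/mol, about the same. The calculation finds a range of 3.6 kcal/mol between the lowest and the highest value of the barrier in electronic energy above the separated molecules at ωB97M-V/def2-TZVP//B3LYP-D3(BJ)/def2-SVP in the gas phase in the series. Next to it stands a range of 4.5 kcal/mol between the lowest and the highest value of the barrier in electronic energy above the separated molecules at B3LYP-D3(BJ)/def2-SVP in the gas phase in the series.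

Now turn to the transition state itself. For what comes next, the charges are IAO charges and the bond orders are of Wiberg's kind, in the IAO basis, at B3LYP-D3(BJ)/def2-SVP. How far along is the path at that point? The transition state is early in all four members.

Which of the two forming bonds has come further? C6-C4 is further along than C2-C9 at the transition state of the trifluoromethyl member, and on average the two forming bonds stand at 35% of their change in bond order at the transition state of the trifluoromethyl member. For the methoxy diene, at the transition state of the methoxy member, C6-C4 is further along than C2-C9, and on average the two forming bonds stand at 30% of their change in bond order at the transition state of the methoxy member. Turning to the methylthio diene, at the transition state of the methylthio member, C2-C9 is less advanced than C6-C4, and on average the two forming bonds stand at 31% of their change in bond order at the transition state of the methylthio member. With the methyl diene, at the transition state of the methyl member, C6-C4 is further along than C2-C9, and on average the two forming bonds stand at 34% of their change in bond order at the transition state of the methyl member. How evenly do the two bonds change? In rising order of the synchronicity at the transition state: the methoxy member, 0.45, and the methylthio member, 0.45, about the same; the methyl member, 0.56, and the trifluoromethyl member, 0.59, about the same.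

What about the atom that C2 bonds to? In rising order of the charge on C9 at the transition state: the methoxy member, -0.07 e, and the methylthio member, -0.06 e, and the methyl member, -0.05 e, about the same; the trifluoromethyl member, -0.02 e. And the atom that bears the group? In rising order of the charge on C2 at the transition state: the methylthio member, -0.23 e; the trifluoromethyl member, -0.20 e; the methyl member, -0.09 e; the methoxy member, 0.10 e. Does the charge on C2 go along with the barrier here?

Among the four members, in three of the five pairs that differ in both, the lower barrier in electronic energy above the separated molecules at ωB97M-V/def2-TZVP//B3LYP-D3(BJ)/def2-SVP in the gas phase goes with the more negative charge on C2 at the transition state, in the other two with the more positive: the two do not go one way together.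

Now the reaction energies. In rising order of the reaction energy in electronic energy between the separate, relaxed molecules of the two sides at ωB97M-V/def2-TZVP//B3LYP-D3(BJ)/def2-SVP in the gas phase: the trifluoromethyl member, -42.5 kcal/mol; the methylthio member, -40.7 kcal/mol, and the methyl member, -40.6 kcal/mol, about the same; the methoxy member, -37.8 kcal/mol. Does the reaction energy go along with the barrier here?

Among the four members, in three of the four pairs that differ in both, the lower barrier in electronic energy above the separated molecules at ωB97M-V/def2-TZVP//B3LYP-D3(BJ)/def2-SVP in the gas phase goes with the higher reaction energy between the separate, relaxed molecules of the two sides, in the other one with the lower; in one further pair the barrier differs though the reaction energy does not.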